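`Clc1ccccc1[N:6]=[N+:9]=[N-:7].COC(=O)C[C:8]#[CH:2]`

Look at the bonds you have to make: N6-C8 forms and N7-C2 forms, and the drawing marks no bond as broken. Here is the reaction as drawn: `Clc1ccccc1[N:6]=[N+:9]=[N-:7].COC(=O)C[C:8]#[CH:2]>>COC(=O)C[c:8]1[n:6](-c2ccccc2Cl)[n:9][n:7][cH:2]1`. As drawn, from left to right, this step is a 1,3-dipolar cycloaddition of an azide to an alkyne.

Read the labels with me. What is N6? It is the azide nitrogen that carries the chlorophenyl ring. N9 is the middle nitrogen of the azide, and N7 is its end nitrogen. On the alkyne, C8 is the inner carbon, which carries a methylene group leading to the methyl ester, and C2 is the outer carbon, which carries a hydrogen. Now walk around the new ring in the product: C8 is bonded to N6, N6 to N9, N9 to N7, N7 to C2, and C2 back to C8. That new ring has five members, three nitrogens and two carbons.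

The saddle point and the minima on both sides were optimised at B3LYP-D3(BJ)/def2-SVP, and every other level you meet here is a single point on those geometries. How high is the barrier at each level? And how far apart do the levels put it? Keep one convention in mind from here on: unless something else is named, barriers are counted from the separated molecules and given in electronic energy, in the gas phase, at B3LYP-D3(BJ)/def2-SVP.

Take the shifts in turn, beginning with B3LYP/6-31G(d). With B3LYP-D3(BJ)/def2-SVP as the reference, B3LYP/6-31G(d)//B3LYP-D3(BJ)/def2-SVP gives a barrier, counted from the separated molecules, that is 10.0 kcal/mol higher, in electronic energy in the gas phase. Next in line is B3LYP/def2-SVP. With B3LYP-D3(BJ)/def2-SVP as the reference, B3LYP/def2-SVP//B3LYP-D3(BJ)/def2-SVP gives a barrier, counted from the separated molecules, that is 11.8 kcal/mol higher, in electronic energy in the gas phase. Now move to another functional and another basis set, ωB97M-V/def2-TZVP. With B3LYP-D3(BJ)/def2-SVP as the reference, ωB97M-V/def2-TZVP//B3LYP-D3(BJ)/def2-SVP gives a barrier, counted from the separated molecules, that is 6.2 kcal/mol higher, in electronic energy in the gas phase.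

So what are the barriers themselves? In the calculation, with the saddle point and the minima on both sides kept as optimised at B3LYP-D3(BJ)/def2-SVP, the barrier in electronic energy above the separated molecules in the gas phase comes to 8.1 kcal/mol at B3LYP-D3(BJ)/def2-SVP, 18.1 kcal/mol at B3LYP/6-31G(d), 19.9 kcal/mol at B3LYP/def2-SVP and 14.3 kcal/mol at ωB97M-V/def2-TZVP.

Now turn to the two ends of the step, the separated azide and alkyne on one side and the product on the other. What energy separates them at each level? The geometry's own level assigns the step a reaction energy that comes to -74.9 kcal/mol in electronic energy between the separate, relaxed molecules of the two sides at B3LYP-D3(BJ)/def2-SVP in the gas phase. Next comes a reaction energy that comes to -65.9 kcal/mol in electronic energy between the separate, relaxed molecules of the two sides at B3LYP/6-31G(d)//B3LYP-D3(BJ)/def2-SVP in the gas phase. The calculation then gives a reaction energy that comes to -63.9 kcal/mol in electronic energy between the separate, relaxed molecules of the two sides at B3LYP/def2-SVP//B3LYP-D3(BJ)/def2-SVP in the gas phase. And the remaining entry is a reaction energy that comes to -76.1 kcal/mol in electronic energy between the separate, relaxed molecules of the two sides at ωB97M-V/def2-TZVP//B3LYP-D3(BJ)/def2-SVP in the gas phase.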